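`C[C:7]#[C:8]C.CC(C)(C)[S:1][OH:3]`

C7 and C8, the two triply bonded carbons of the alkyne `CC#CC`, each carry one methyl group and nothing else. The second partner, `CC(C)(C)[S:1][OH:3]`, has a tert-butyl group on S1; next to S1 stands O3, and O3 bears H3. The labels on both sides of the step show which atom goes where: `C[C:7]#[C:8]C.CC(C)(C)[S:1][OH:3]>>CC(C)(C)[S@:1](/[C:8](C)=[CH:7]/C)=[O:3]`

The step drawn here, read from left to right, is a syn addition of a sulfenic acid to an alkyne over five centres, giving the vinyl sulfoxide.

Reading the two sides against each other, two bonds form and one breaks: C7-H3 and C8-S1 are new, and O3-H3 is lost. H3 passes from O3 to C7. S1 gains C8 as a new partner and keeps both the tert-butyl group and O3, which is drawn doubly bonded to it. In the drawn product C7 bears the former H3 and a methyl group, C8 bears S1 and a methyl group, and the two carbons are joined by a double bond. The five atoms C7, C8, S1, O3 and H3 are thus the ones that the drawing marks as reacting. The drawing leaves open how high the path climbs, where along it the highest point stands, and how the three bonds keep pace with one another.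

Unless something else is named, an energy here is an electronic energy at B3LYP-D3(BJ)/def2-SVP in the gas phase and a barrier is counted from the complex of the two partners. Bond orders are Wiberg bond orders in the IAO basis and charges are IAO charges. The bonds to follow along the path are C7-H3, C8-S1 and O3-H3. For these three bonds, once 24% of the stretch of the path in which the bonds change lies behind, the electronic energy at B3LYP-D3(BJ)/def2-SVP in the gas phase has come to 16.4 kcal/mol above the complex of the two partners; C7-H3 measures 1.73 Å (bond order 0.14), C8-S1 measures 2.58 Å (0.16), O3-H3 measures 1.02 Å (0.72).

Where does the transition state lie? 42% of the stretch of the path in which the bonds change lies before the transition state. How high is it? The climb to the saddle point is a barrier that comes to 20.8 kcal/mol in electronic energy above the complex of the two partners at B3LYP-D3(BJ)/def2-SVP in the gas phase. Beside it stands a barrier that comes to 24.9 kcal/mol in electronic energy above the complex of the two partners at ωB97M-V/def2-TZVP//B3LYP-D3(BJ)/def2-SVP in the gas phase. How far have the three bonds come at that point? At the transition state the three forming and breaking bonds stand, on average, at 41% of their change in bond order; under 40% counts as early and over 60% as late, so it is central; the per cent of the stretch measures something else, the place on the way.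

And do the two bonds to H3, O3-H3 and C7-H3, change together or one after the other? Along the path O3-H3 and C7-H3 change together, and O3-H3 and C7-H3 are about equally far along at the transition state. The path runs in one stage. Where on the path is each of the three bonds half changed? C7-H3 is half changed at 44% of the stretch of the path in which the bonds change, O3-H3 is half changed at 44% of that stretch and C8-S1 is half changed at 45% of that stretch.

Looking again at C7-H3, C8-S1 and O3-H3, we find that once 99% of the stretch of the path in which the bonds change lies behind, the electronic energy at B3LYP-D3(BJ)/def2-SVP in the gas phase has come to 6.4 kcal/mol below the complex of the two partners; C7-H3 measures 1.10 Å (bond order 0.86), C8-S1 measures 1.92 Å (0.81), O3-H3 measures 1.87 Å (0.06). At 99% of that stretch the path is not yet at its end: the energy there lies 7.1 kcal/mol above the minimum at the product end of the path. The calculation gives a reaction energy that comes to -13.5 kcal/mol in electronic energy between the minima at the two ends of the path at B3LYP-D3(BJ)/def2-SVP in the gas phase.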